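`COC(OC)[C@@H:1](C)/[CH:2]=[CH:7]\[CH:3]=[CH2:6]`

Let us start with the bonds. H1-C1 breaks and H1-C6 forms: the hydrogen on C1 travels to the methylene end C6 of the chain. In between, the double bonds move over. C1-C2 rises to a double bond, C2-C7 drops to a single bond, C7-C3 rises to a double bond, and C3-C6 drops to a single bond. We write the reactant as `COC(OC)[C@@H:1](C)/[CH:2]=[CH:7]\[CH:3]=[CH2:6]` and the product as `COC(OC)/[C:1](C)=[CH:2]/[CH:7]=[CH:3]\[CH3:6]`. C1 carries a methyl group and the carbon that bears the two methoxy groups; both stay where they are, and C6 ends up as a methyl group.

So one hydrogen is handed along a chain of five carbons, C1, C2, C7, C3 and C6, inside one molecule. What do we want to know? How high is the barrier for this transfer, and how does the number differ when we take the same optimised structures to another level?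

We need a convention for the energies: the level is B3LYP-D3(BJ)/def2-SVP in the gas phase and the energies are given in electronic energy, unless something else is named; a barrier is counted from the reactant at its lowest located minimum. The saddle point and the minima on both sides were optimised there, and the two further levels are single points on those structures.

We take the shifts one by one. For the barrier of the H1 transfer, set against B3LYP-D3(BJ)/def2-SVP, M06-2X/6-311+G(d,p)//B3LYP-D3(BJ)/def2-SVP raises the barrier, counted from the reactant at its lowest located minimum, by 2.6 kcal/mol, both in electronic energy in the gas phase. Turning to the remaining level, set against B3LYP-D3(BJ)/def2-SVP, ωB97X-D/6-311+G(d,p)//B3LYP-D3(BJ)/def2-SVP raises the barrier, counted from the reactant at its lowest located minimum, by 2.9 kcal/mol, both in electronic energy in the gas phase.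

Now the barriers themselves, in the same sequence of levels: with the saddle point and the minima on both sides kept as optimised at B3LYP-D3(BJ)/def2-SVP, the barrier in electronic energy above the reactant at its lowest located minimum in the gas phase comes to 34.2 kcal/mol at B3LYP-D3(BJ)/def2-SVP, 36.8 kcal/mol at M06-2X/6-311+G(d,p) and 37.0 kcal/mol at ωB97X-D/6-311+G(d,p).

What does the molecule get back once the former H1 sits on C6? At the level of the geometry the calculation finds a -4.0 kcal/mol reaction energy in electronic energy between the separate, relaxed molecules of the two sides at B3LYP-D3(BJ)/def2-SVP in the gas phase. The next single point returns a -2.4 kcal/mol reaction energy in electronic energy between the separate, relaxed molecules of the two sides at M06-2X/6-311+G(d,p)//B3LYP-D3(BJ)/def2-SVP in the gas phase. The third entry on our board is a -3.0 kcal/mol reaction energy in electronic energy between the separate, relaxed molecules of the two sides at ωB97X-D/6-311+G(d,p)//B3LYP-D3(BJ)/def2-SVP in the gas phase.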